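Question: in `C[C:8]1(C)[C:9](=O)[O:3][C@@H:5]1C1CCC1>>C[C:8](C)=[C:9]=O.C1CC([CH:5]=[O:3])C1`, which bonds change between the labelled atoms, and where does the barrier of this step stand in its class?

C8-C5 and O3-C9 have to be broken, and the drawing has no bond to be made between atoms that were unbonded. The step drawn here, read from left to right, is a [2+2] cycloreversion of a beta-lactone to a ketene and a carbonyl compound.

The reactant `C[C:8]1(C)[C:9](=O)[O:3][C@@H:5]1C1CCC1` is the beta-lactone, a four-membered ring of C8, C9, O3 and C5. C9 is the carbonyl carbon of the ester group in that ring, bonded to O3 and to C8. C8 carries two methyl groups. C5 carries one hydrogen and a cyclobutyl group, and it is the one stereocentre drawn. One product, `C[C:8](C)=[C:9]=O`, is the ketene: C8-C9 rises to a double bond, and C9 is also double-bonded to its carbonyl oxygen. The other product, `[O:3]=[CH:5]C1CCC1`, is the carbonyl compound, an aldehyde: C5-O3 rises to a double bond, and C5 is no stereocentre there.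

Barriers are heights above the reactant at its lowest located minimum; all barriers rest on electronic energies from B3LYP-D3(BJ)/def2-SVP; every structure stays as optimised in the gas phase; a solvent model changes the energy alone. This step's barrier stands at 58.1 kcal/mol in a conductor-like polarizable continuum model of acetonitrile and at 58.2 kcal/mol in the SMD (solvation model based on density) continuum model of acetonitrile: a change of +0.1 kcal/mol. In the class as counted, 167 steps, this change of model moves the barrier by +0.5 kcal/mol in the median; +0.3 kcal/mol to +0.8 kcal/mol covers eight of ten steps; this step belongs to those counted and lies below that span. Turning to a further step of this class, add 0.5 kcal/mol to its barrier in the conductor-like model of acetonitrile to estimate the one in the SMD model of acetonitrile, plus or minus 0.3 kcal/mol, the farthest that the span runs from its median; the margin tells how well the one model's barrier can stand in for the other's, nothing on either model's accuracy; the margin of this class is larger than half of its median shift (0.3 kcal/mol against 0.5 kcal/mol): in eight of ten counted steps the barrier shifts the same way, by +0.3 kcal/mol at one end and +0.8 kcal/mol at the other. Taking this step as the case, 58.1 kcal/mol plus 0.5 kcal/mol is 58.6 kcal/mol, and the calculation in the SMD model of acetonitrile has 58.2 kcal/mol; the two lie 0.4 kcal/mol apart, outside the margin; had nothing been added, only 0.1 kcal/mol would lie between the two: this step is served better without the rule.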